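The forecaster thought of the chain of three nitrogens first, and of the carbon-carbon double bond facing it. The step as drawn is `COC(=O)[N-:6]/[N+:8](C)=[N:5]/C.COC(=O)[CH:2]=[CH2:4]>>COC(=O)[N:6]1[N:8](C)[N:5](C)[CH2:4][C@@H:2]1C(=O)OC`. As drawn, from left to right, this step is a 1,3-dipolar cycloaddition of an azimine to an alkene. Partner A is `C/[N:5]=[N+:8](\C)[N-:6]C(=O)OC`, which bears N5, N6 and N8, and partner B is `[CH2:4]=[CH:2]C(=O)OC`, which bears C2 and C4.

What stands in the drawing? N6 carries the formal negative charge and a methoxycarbonyl group. N8, in the middle of the chain, carries the formal positive charge and a methyl group. N5, at the other end of the chain, carries a second methyl group. In the alkene, C4 is the methylene end and C2 bears the ester group. On the right side the two molecules are joined in a ring of five atoms, three of them nitrogen. Two bonds form, N5-C4 and N6-C2. N5-N8 drops to a single bond, and so does C4-C2.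

Which of the two new bonds should be the shorter one at the transition state? The forecaster reasoned that N5 would be the more nucleophilic end of the chain, because the charge on N6 would drain into its carbonyl group. It expected C4 to be the most electrophilic site of the alkene. The forecaster argued that N6-C2 would join a deactivated nitrogen to the carbon carrying the ester group. The forecaster concluded that N5-C4 would be clearly shorter than N6-C2.

How high should the climb be, and where should the transition state sit? The forecaster reasoned that the match between N5 and C4 should keep the barrier in check. The forecaster pictured bond distances still above their final values and only partial charge transfer. The forecaster concluded that the transition state would be central.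

What does the calculation locate between the two sides? The saddle point is exo, has the ester carbonyl group on C2 s-cis to the C4-C2 double bond, and shows a single imaginary frequency of 391i cm-1. The path runs in one stage. Of the stretching of the two forming bonds in the imaginary mode, N5-C4 makes up 80%.

How long are the two new bonds at that point? The optimised structure has N5-C4 measuring 1.96 Å at the transition state. The forecast of 2.15 Å for N5-C4 was 0.19 Å too long. For the other new bond, the same structure shows N6-C2 measuring 2.24 Å. The forecast of 2.45 Å for N6-C2 was 0.21 Å too long. In the finished ring the two bonds appear as N5-C4 measuring 1.45 Å at the product end of the path and N6-C2 measuring 1.45 Å.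

How far has the bonding changed at the saddle point? By bond order is meant the Wiberg bond order in the IAO basis, by charge the IAO charge, at B3LYP-D3(BJ)/def2-SVP. The two new bonds carry a bond order of 0.48 for N5-C4 at the transition state and a bond order of 0.29 for N6-C2. The two bonds drawn double on the left show a bond order of 1.29 for N5-N8 and a bond order of 1.43 for C4-C2. N5-C4 has covered 48% of the way to its product bond order, and N6-C2 has covered 30% of the way to its product bond order. On average the two forming bonds stand at 39% of their change in bond order. The calculation assigns this structure a synchronicity of 0.76 at the transition state. The blind forecast that the transition state would be central does not hold: the transition state is early.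

Which pair of frontier orbitals lies closer? The gap from the HOMO of partner A to the LUMO of partner B at B3LYP-D3(BJ)/def2-SVP, 5.1 eV, is smaller than the gap from the HOMO of partner B to the LUMO of partner A at B3LYP-D3(BJ)/def2-SVP, 5.6 eV.

What remains is the energy. The level is ωB97M-V/def2-TZVP//B3LYP-D3(BJ)/def2-SVP in the gas phase and the energies are given in electronic energy, unless something else is named; a barrier is counted from the separated molecules. For the whole step the calculation gives a reaction energy in electronic energy between the separate, relaxed molecules of the two sides at ωB97M-V/def2-TZVP//B3LYP-D3(BJ)/def2-SVP in the gas phase that comes to -48.6 kcal/mol. What does it cost to bring the two partners into their shapes at the saddle point, and what comes back from their contact? The electronic distortion energy of partner A at B3LYP-D3(BJ)/def2-SVP in the gas phase, 9.4 kcal/mol, and that of partner B, 9.3 kcal/mol, are about the same. The 9.4 kcal/mol of electronic energy to distort partner A, the 9.3 kcal/mol of electronic energy to distort partner B and the electronic interaction energy of -15.6 kcal/mol between them add up to the barrier of 3.1 kcal/mol in electronic energy above the separated molecules at B3LYP-D3(BJ)/def2-SVP in the gas phase. The climb itself comes out as a barrier in electronic energy above the separated molecules at ωB97M-V/def2-TZVP//B3LYP-D3(BJ)/def2-SVP in the gas phase that comes to 10.7 kcal/mol. The blind forecast of 13.5 kcal/mol for the barrier in electronic energy above the separated molecules at ωB97M-V/def2-TZVP//B3LYP-D3(BJ)/def2-SVP in the gas phase was 2.8 kcal/mol too high.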